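`C[Si](C)(C)/[CH:2]=[CH:4]/[CH2:3][B:6](Cl)Cl>>C[Si](C)(C)[C@H:2]([CH:4]=[CH2:3])[B:6](Cl)Cl`

`COc1cccc(/[CH:2]=[CH:4]/[CH2:3][B:6](Cl)Cl)c1>>COc1cccc([C@@H:2]([CH:4]=[CH2:3])[B:6](Cl)Cl)c1`

The two reactions shown share their class: either one, taken from left to right as drawn, is a 1,3-borotropic shift of an allylboron compound. Both reactions share a boron atom, B6, bearing two chlorine atoms, and a chain of three carbon atoms, C3, C4 and C2. On the left-hand side of the trimethylsilyl member and of the 3-methoxyphenyl member, B6 stands on the methylene carbon C3, and the chain continues through C4 to C2, the alkene carbon that carries the group. On the right-hand side of each, B6 stands on C2, and C4 and C3 make up a vinyl group on that carbon, with C3 as its terminal methylene. The B6-C2 bond forms and the B6-C3 bond breaks. C3-C4 rises to a double bond, and C4-C2 drops to a single bond. On the right-hand side, C2 is a stereocentre bearing hydrogen, B6, C4 and the group. The one group changed is the substituent on C2: trimethylsilyl in the trimethylsilyl member, attached through silicon, and 3-methoxyphenyl in the 3-methoxyphenyl member, attached through a ring carbon, with its methoxy group further off at the meta position of the ring. On both sides the group sits directly on C2, an atom whose bonds change.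

What is compared throughout is the reaction energy at B3LYP-D3(BJ)/def2-SVP in the gas phase; lower means further towards the negative; at 1.0 kcal/mol or less apart, two reaction energies are too close to call; neither kind of energy has structures of its own: structures and harmonic frequencies are those of B3LYP-D3(BJ)/def2-SVP; for both members the reaction energy is taken between the reactant and the product, each at its lowest located minimum, right-hand side less left-hand side; in the zero-point-corrected energy each molecule's electronic energy is raised by the zero-point energy of its harmonic vibrations. The trimethylsilyl member has a reaction energy of -5.6 kcal/mol in electronic energy, the 3-methoxyphenyl member one of 5.8 kcal/mol, so that the trimethylsilyl member lies 11.4 kcal/mol lower. In the zero-point-corrected energy the trimethylsilyl member shows a reaction energy of -5.4 kcal/mol, the 3-methoxyphenyl member one of 5.5 kcal/mol, so that the trimethylsilyl member lies 10.9 kcal/mol lower. The 3-methoxyphenyl member's reaction energy less the trimethylsilyl member's equals the energy of an exchange on paper, in which the 3-methoxyphenyl member's reaction runs forwards and the trimethylsilyl member's backwards. The trimethylsilyl member's reaction energy shifts by +0.2 kcal/mol between electronic energy and the zero-point-corrected energy; the 3-methoxyphenyl member's shifts by -0.3 kcal/mol; that takes the difference from +11.4 kcal/mol to +10.9 kcal/mol: a change of 0.5 kcal/mol. The count for this class covers 88 pairs built from 89 reactions: signs aside, the median is 0.2 kcal/mol for a reaction energy's shift and 0.4 kcal/mol for a difference's change, and 0.6 kcal/mol bounds the change in eight pairs out of ten; a lower member can be named in electronic energy in 69 pairs: in the zero-point-corrected energy the same member is lower in 69, the other in none, and the call is too close in none; that count includes this pair. In the case of one more pair from this class, the difference in electronic energy serves as the estimate in the zero-point-corrected energy, to within 0.6 kcal/mol eight times out of ten; the lower member stays the lower in 69 of 69 pairs that can be ranked; for a single reaction energy the median shift, 0.2 kcal/mol, is not above the 0.4 kcal/mol by which a difference changes; the accuracy of the harmonic treatment is not what these counts test. The rule, applied to this pair, misses by 0.5 kcal/mol, within the 0.6 kcal/mol allowed; the ranking is the same both times: the trimethylsilyl member lies lower in electronic energy and in the zero-point-corrected energy.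

How often such an estimate holds was counted on some computed cases of the class; for further cases it may hold less often.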